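What could the forecaster see, and what stayed hidden from it? It had the drawn structures, the bonds that change, the level and the medium, and it had no number from the calculation. The step as drawn runs `C[c:8]1[n:7][n:3][n:4](-c2ccccc2C2CC2)[n:5]1>>C[C:8]#[N+:5][N-:4]c1ccccc1C1CC1.[N:7]#[N:3]`. The step drawn here, read from left to right, is a loss of dinitrogen from a 2-substituted tetrazole to a nitrile imine. The five-membered ring of `C[c:8]1[n:7][n:3][n:4](-c2ccccc2C2CC2)[n:5]1` runs C8, N7, N3, N4, N5 and back to C8. C8 bears the methyl group, and N4 bears the benzene ring with its cyclopropyl group in the ortho position. C8-N7 and N4-N3 break. The pair N7 and N3 leaves as `N#N`, and C8, N5 and N4 remain in `CC#[N+][N-]c1ccccc1C1CC1`.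

Two things have to be known here: how high the climb is, and what the molecule looks like at the top of it. On the height, the forecaster reasoned that the ring would give up a real stabilization, and that dinitrogen would repay it only once its triple bond had largely formed. The forecaster thought that the product would be a high-energy dipole, and that the methyl and aryl groups would stabilize it only weakly. The forecaster inferred a barrier from that balance. On the geometry, the forecaster pictured both breaking bonds stretched to roughly the same degree. The forecaster reasoned that the carbon-nitrogen bond would be intrinsically longer. It should therefore stretch a little further than N4-N3. The forecaster concluded that the transition state would be central.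

So how high is the climb? The terms come before any energy: energies are given in electronic energy at ωB97M-V/def2-TZVP//B3LYP-D3(BJ)/def2-SVP in the gas phase and a barrier is counted from the minimum at the reactant end of the path, unless something else is named. The calculation arrives at a barrier that comes to 44.5 kcal/mol above the minimum at the reactant end of the path, in electronic energy at ωB97M-V/def2-TZVP//B3LYP-D3(BJ)/def2-SVP in the gas phase. The blind forecast of 40.0 kcal/mol for the barrier in electronic energy above the minimum at the reactant end of the path at ωB97M-V/def2-TZVP//B3LYP-D3(BJ)/def2-SVP in the gas phase came out 4.5 kcal/mol too low.

Where does the far end of the path lie? The computed answer is a reaction energy of 18.4 kcal/mol between the minima at the two ends of the path, in electronic energy at ωB97M-V/def2-TZVP//B3LYP-D3(BJ)/def2-SVP in the gas phase.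

How far must each ring bond stretch to reach the top? For the carbon-nitrogen bond, the optimised structures have a C8-N7 distance of 1.36 Å at the reactant end of the path and a C8-N7 distance of 1.77 Å at the transition state. The forecast of 2.10 Å for C8-N7 came out 0.33 Å too long. Turning to the bond between N4 and N3, the same structures show an N4-N3 distance of 1.33 Å at the reactant end of the path and an N4-N3 distance of 2.20 Å at the transition state. The forecast of 2.00 Å for N4-N3 came out 0.20 Å too short.

How much bonding remains at the top? The bond orders are of Wiberg's kind, in the IAO basis and the charges are IAO charges, at B3LYP-D3(BJ)/def2-SVP. The bond order of C8-N7 at the transition state, 0.54, is larger than that of N4-N3, 0.31. Within the two departing fragments, the same structure has C8-N5 with a bond order of 1.90 at the transition state and N3-N7 with a bond order of 2.51. What happens to the charge on the atom that keeps the aryl ring? The calculation places 0.14 e on N4 at the reactant end of the path and -0.18 e on N4 at the transition state.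

Is there an intermediate to look for, and in which sequence do the bonds change? The path runs in one stage, and along the path N4-N3 changes before C8-N7. How far along is each breaking bond at the top? C8-N7 has covered 59% of the way to its product bond order at the transition state, and N4-N3 has covered 76% of the way to its product bond order. The two breaking bonds have made 68% of their change in bond order on average. The blind forecast that the transition state would be central does not hold: this is a late transition state.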